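Start with the groups at the reacting atoms in `C[N-:3][N+:8]#[C:9]C(F)(F)F.CO[CH:4]=[CH2:6]>>CO[C@@H:4]1[N:3](C)[N:8]=[C:9](C(F)(F)F)[CH2:6]1`: N3 carries a methyl group, C9 a trifluoromethyl group, C4 a methoxy group and one hydrogen, and C6 two hydrogens, a plain methylene end.

The step drawn here, read from left to right, is a 1,3-dipolar cycloaddition of a nitrile imine to an alkene.

On the left stand two molecules. The first, `C[N-:3][N+:8]#[C:9]C(F)(F)F`, is the nitrile imine, an open chain of N3, N8 and C9 with a formal negative charge on N3, a formal positive charge on N8 and a triple bond between N8 and C9. The second, `[CH2:6]=[CH:4]OC`, is the alkene, with its double bond between C4 and C6. On the right stands one molecule, `CO[C@H:4]1[CH2:6][C:9](C(F)(F)F)=[N:8][N:3]1C`, built on a ring of five atoms in which the two nitrogens are bonded to each other. Two bonds are new there: C9-C6 joins the carbon bearing the trifluoromethyl group to the methylene end, and N3-C4 joins the methylated nitrogen to the carbon bearing the methoxy group. C6-C4 drops to a single bond. C9-N8 is drawn as a double bond on the product side, the one double bond of the ring. The formal charges of the left side are gone from the drawing. C4 now bears four different groups, and the product is drawn with one hand at that centre.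

A reaction energy here is the product side's energy less the reactant side's, taken between the separate, relaxed molecules of the two sides; energies, geometries and harmonic frequencies alike come from B3LYP-D3(BJ)/def2-SVP, gas phase; the class is one in which two molecules become one. The correction of this step is +4.7 kcal/mol: its reaction energy is -70.7 kcal/mol in electronic energy and -66.0 kcal/mol with zero-point energy. The correction is a change in zero-point energy, the energy that every vibration keeps even at absolute zero: two molecules end as one, so free motion has turned into further vibrations, and the product side holds more zero-point energy. Whatever the class, over 22,029 computed steps in which two molecules become one, the largest with 28 non-hydrogen atoms, the corrections have their median at +4.5 kcal/mol; +3.4 kcal/mol to +5.6 kcal/mol holds four in five; without a class to go by, the estimate is the electronic reaction energy plus 4.5 kcal/mol, give or take 1.1 kcal/mol. That count is mostly of cycloadditions, though, and a whole class of any kind can lie outside its margin. In this class by itself 324 steps are counted: a median correction of +5.7 kcal/mol, with four in five from +4.5 kcal/mol to +6.3 kcal/mol; this step lies inside that range. On a further step of the class the estimate of the reaction energy with zero-point energy is its electronic reaction energy plus 5.7 kcal/mol, give or take 1.2 kcal/mol, that range's farthest reach from its median; it is the correction's spread that the margin measures: how accurate the reaction energy is at this level is another matter. On this step, by the count of molecules alone, -70.7 kcal/mol plus 4.5 kcal/mol gives -66.2 kcal/mol, 0.2 kcal/mol from the computed -66.0 kcal/mol: inside the count's margin of 1.1 kcal/mol. By the class's rule the estimate is -70.7 kcal/mol plus 5.7 kcal/mol, or -65.0 kcal/mol: a gap of 1.0 kcal/mol to the computed -66.0 kcal/mol, inside that rule's margin of 1.2 kcal/mol; on this step the rule by the count of molecules is the closer of the two.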